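Here is my step, `C[C:5]#[N+:1][CH-:4][C:9](Cl)=[CH2:3]>>C[C:5]1=[N:1][CH:4]=[C:9](Cl)[CH2:3]1`: which bonds change, and what barrier does it have in each of two kinds of calculation?

Start with the bonds between the labelled atoms. C5-C3 has to be made, and it is the one bond that forms. C9-C3 drops to a single bond, C4-C9 rises to a double bond, and C5-N1 drops from a triple to a double bond. Each atom keeps the neighbours it has in the reactant.

As drawn, from left to right, this step is a 1,5-electrocyclisation of a C-vinyl nitrile ylide.

Now read the reactant along its chain, which runs C5, N1, C4, C9, C3. C5 carries a methyl group and is joined to N1 by the triple bond. N1 bears a formal positive charge and has two neighbours, C5 and C4. C4 bears one hydrogen and a formal negative charge. The two formal charges stand on neighbouring atoms, and the molecule as a whole is neutral. C9 holds the chlorine atom and is double-bonded to C3, the methylene end of the chain, which bears two hydrogens. C5 and C3 stand at opposite ends of the chain, four bonds apart, and these two atoms are the ones that meet. The hydrogens all stay where they are drawn, on the methyl group, on C4 and on C3.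

The new C5-C3 bond closes a five-membered ring. In it C3 is a methylene group between two ring carbons, C5 bears its methyl group and a double bond to N1, and C9 bears its chlorine atom and a double bond to C4. Neither formal charge remains.

Geometries from B3LYP-D3(BJ)/def2-SVP; on them electronic energies in the gas phase, barriers from the reactant at its lowest located minimum. From M06-2X/def2-TZVP to ωB97M-V/def2-TZVP this step's barrier goes from 13.8 kcal/mol to 10.8 kcal/mol: by -3.0 kcal/mol. Eight of ten of the 39 steps of its class computed alike show a move between -3.2 kcal/mol and -2.6 kcal/mol, with a median of -2.8 kcal/mol: this step lies inside that span. The barrier at M06-2X/def2-TZVP with the class's median added came within 0.4 kcal/mol of the barrier at ωB97M-V/def2-TZVP in eight of ten or more of these steps: allow for as much on a next step of the class. For this step too the sum came within the allowance: 11.0 kcal/mol, 0.2 kcal/mol from its barrier at ωB97M-V/def2-TZVP; taken as it is, the barrier at M06-2X/def2-TZVP misses that at ωB97M-V/def2-TZVP by 3.0 kcal/mol; this step is itself among the 39 steps counted.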